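Put yourself in the forecaster's seat, with nothing but the drawings in front of you. The forecaster thought at once of a hydrogen shift joined to a fragmentation.

Let me show you the drawings before we follow that thought. The reactant is `CO[C:5](=[O:8])[CH:4]=[O:1]`. It carries a methyl ester group at C5 and an aldehyde group at C4, and the two carbons are joined directly. The products are `[O+:1]#[C-:4]` and `C[O+]=[C-:5][OH:8]`. What has to happen on the way? H4 sits on C4 at the start and on O8 at the end. The bond C4-H4 breaks, the bond O8-H4 forms, and the bond C5-C4 breaks. C4 and O1 leave as one small fragment, and C5 keeps its methoxy group and the new hydroxy group. Which atoms make the ring at the saddle point? C4, C5, O8 and H4, four atoms, with O1 standing outside it.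

Now the reasoning. The forecaster reasoned that the hydrogen ends on oxygen and leaves a carbene at C5. It reasoned that such a carbene should lie high in energy. From that the forecaster concluded that the transition state would be late. The forecaster pictured H4 as considerably pulled away from C4, and it thought that H4 would already sit fairly close to O8. What about the height of the climb? The forecaster argued that a hydrogen passing through a bent four-atom arrangement should pay a price of its own. It thought that the methoxy oxygen could help the carbene centre somewhat, but it expected that help to leave the step a hard one. The barrier was therefore expected to be of the size that goes with forced hydrogen shifts into carbenes.

So much for what you can do with your eyes alone. Let us turn to the optimised structures, geometry before energy. Take the bond that H4 gives up. You start from a C4-H4 distance of 1.12 Å at the reactant end of the path, and the saddle point has a C4-H4 distance of 1.38 Å at the transition state. On that length, the forecast of 1.40 Å for C4-H4 was 0.02 Å too long, which counts as a hit.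

Where is H4 with respect to its new partner? The calculation finds an O8-H4 distance of 1.25 Å, on the way to an O8-H4 distance of 0.98 Å at the product end of the path. The blind forecast of 1.25 Å for O8-H4 at the transition state was exactly right, which counts as a hit.

And the link between the two carbons? It goes from a C5-C4 distance of 1.53 Å at the reactant end of the path to a C5-C4 distance of 2.07 Å at the transition state.

Lengths tell you where the atoms are. How far along is the bonding itself? For that you need a convention: bond orders are Wiberg bond orders in the IAO basis and charges are IAO charges, at B3LYP-D3(BJ)/def2-SVP. At the saddle point you find O8-H4 with a bond order of 0.38 at the transition state, C5-C4 with a bond order of 0.47 and C4-H4 with a bond order of 0.48. Two of the bonds that only change their order are C5-O8 with a bond order of 1.51 and C4-O1 with a bond order of 2.25; the other, from C5 to the methoxy oxygen, goes from single to double in the drawings. Set against the two ends of the path, on average the three forming and breaking bonds stand at 50% of their change in bond order. As for the course of the hydrogen transfer, along the path C4-H4 and O8-H4 change together, and the path runs in one stage. That brings us to the position of the saddle point: the blind forecast that the transition state would be late does not hold: the transition state is central.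

The energy remains. You need to know what is being counted: the level is ωB97M-V/def2-TZVP//B3LYP-D3(BJ)/def2-SVP in the gas phase and the energies are given in electronic energy, unless something else is named; a barrier is counted from the minimum at the reactant end of the path. The products end of the path stands at a 36.4 kcal/mol reaction energy in electronic energy between the minima at the two ends of the path at ωB97M-V/def2-TZVP//B3LYP-D3(BJ)/def2-SVP in the gas phase. How high is the climb? Two other functionals come first. One gives a barrier in electronic energy above the minimum at the reactant end of the path at B3LYP-D3(BJ)/def2-SVP in the gas phase that comes to 60.7 kcal/mol. The second gives a barrier in electronic energy above the minimum at the reactant end of the path at M06-2X/def2-TZVP//B3LYP-D3(BJ)/def2-SVP in the gas phase that comes to 60.6 kcal/mol. The number we judge by is a barrier in electronic energy above the minimum at the reactant end of the path at ωB97M-V/def2-TZVP//B3LYP-D3(BJ)/def2-SVP in the gas phase that comes to 60.0 kcal/mol. Against this value, the blind forecast of 72.0 kcal/mol for the barrier in electronic energy above the minimum at the reactant end of the path at ωB97M-V/def2-TZVP//B3LYP-D3(BJ)/def2-SVP in the gas phase was 12.0 kcal/mol too high.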